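I start with what is drawn. The reactant is `COC/[CH:1]=[CH:3]/[CH2:2][O:5][C:6](C)=[CH2:9]`. C1 carries a methoxymethyl group and one hydrogen. It has a double bond to C3, drawn trans. C3 is joined to C2, a methylene group. C2 is joined to the ether oxygen O5. O5 sits on C6. C6 bears a methyl group and has a double bond to C9, a methylene end. Six atoms lie in an open chain: C1, C3, C2, O5, C6, C9. The methoxymethyl group on C1 and the methyl on C6 stand outside that chain. C2, C3 and C9 carry only hydrogens.

Now the other side. The product is `[CH2:2]=[CH:3][C@@H:1](COC)[CH2:9][C:6](C)=[O:5]`. I read the changes off it, bond by bond. C9-C1 forms. O5-C2 breaks. Both happen in the same step. C6-O5 rises to a double bond. C2-C3 rises to a double bond. C9-C6 drops to a single bond. C3-C1 drops to a single bond. The two ends of the chain have met, and the chain has been cut in its middle. C6 is now a ketone carbon. C1 now holds the methoxymethyl group, a vinyl group made of C3 and C2, and C9.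

Where is the fork? I find none in the bonds. Both paths start from this reactant, end at this product and change the same six bonds. The fork lies in the shape. At the transition state the reacting atoms form a ring of six atoms. On one path that ring is a chair. On the other it is a boat. I keep those two names and take the chair path up first.

What would one expect from the structures alone? The forecaster pictured the partial bonds of the chair staggering. The forecaster pictured the ring atoms of the boat eclipsing one another. It reasoned that the group on C1 would come close to the methyl on C6 in the boat. The forecaster argued that neither half sat in a ring that would force a boat. The forecaster expected that the chair path would have the lower barrier. It reasoned that the groups on C1 and C6 should widen the gap, and it guessed a size for that gap.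

Barriers are counted from the reactant at its lowest located minimum; unless something else is named they are given in electronic energy, in the gas phase, at ωB97M-V/def2-TZVP//B3LYP-D3(BJ)/def2-SVP. On the two barriers: the blind forecast that the chair path would have the lower barrier holds: the barrier in electronic energy above the reactant at its lowest located minimum at ωB97M-V/def2-TZVP//B3LYP-D3(BJ)/def2-SVP in the gas phase on the boat path, 36.4 kcal/mol, is higher than that on the chair path, 32.7 kcal/mol. The blind forecast of 5.0 kcal/mol for the gap by which the chair path would lie below the other, both barriers taken in electronic energy above the reactant at its lowest located minimum at ωB97M-V/def2-TZVP//B3LYP-D3(BJ)/def2-SVP in the gas phase, came out 1.3 kcal/mol too large, which counts as a hit.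

In the calculation, the barrier in electronic energy above the reactant at its lowest located minimum at ωB97M-V/def2-TZVP//B3LYP-D3(BJ)/def2-SVP in the gas phase of the chair path lies 3.7 kcal/mol below that of the boat path. The chair path is favoured over the boat path, of the paths computed.

Next I look inside the two transition states. I need the measures for that. The charges are IAO charges and the bond orders are of Wiberg's kind, in the IAO basis, at B3LYP-D3(BJ)/def2-SVP. I take the chair path. At the chair transition state, C9-C1 is less advanced than O5-C2. Now the boat path, with the same two bonds: at the boat transition state, C9-C1 is less advanced than O5-C2. Where do the two saddle points stand on their paths? The transition state is central in both paths. Now I set the two structures side by side: the two paths are about the same in the share of its change in bond order that C9-C1 has made, the share of its change in bond order that O5-C2 has made, the charge on C9, the charge on O5, the charge on C2 and the charge on C1, all at the transition state.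

What about the energy of the whole reaction? The reaction energy in electronic energy between the separate, relaxed molecules of the two sides at ωB97M-V/def2-TZVP//B3LYP-D3(BJ)/def2-SVP in the gas phase on the boat path, -20.0 kcal/mol, and that on the chair path, -20.0 kcal/mol, are about the same.

I check the barriers once more, with the method of the geometries: the barrier in electronic energy above the reactant at its lowest located minimum at B3LYP-D3(BJ)/def2-SVP in the gas phase on the boat path, 30.5 kcal/mol, is higher than that on the chair path, 27.6 kcal/mol.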